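Let us put the step on the board and go through it slowly: `C[C:2]#[C:3]C.C[Si](C)(C)C[S:5][OH:1]>>C[Si](C)(C)C[S@:5](/[C:3](C)=[CH:2]/C)=[O:1]`. We begin with the groups on the atoms that react. On the left stands a symmetric alkyne: C2 and C3 are joined by a triple bond, and each of them carries one methyl group. The partner is a chain of atoms: H1 sits on O1, O1 sits on S5, and S5 carries a methylene group. That methylene group leads on to a silicon atom with three methyl groups, and the silicon has no bond to S5 itself.

On the right, C3 carries S5 and its methyl group, C2 carries the former H1 and its methyl group, and C2-C3 is drawn as a double bond. S5 now holds C3, O1 and the methylene group, O1 has lost its hydrogen, and O1-S5 has gone from a single to a double bond. Two bonds form, C2-H1 and C3-S5, and one breaks, O1-H1. Both new bonds end on the two carbons of the former triple bond. The step drawn here, read from left to right, is a syn addition of a sulfenic acid to an alkyne over five centres, giving the vinyl sulfoxide.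

We want heights and distances along this path now, and we fix our terms. What follows is electronic energy at B3LYP-D3(BJ)/def2-SVP in the gas phase wherever nothing else is named, with each barrier counted from the complex of the two partners. Bond orders are Wiberg bond orders in the IAO basis.

Let us watch H1 on O1, with C2 as its new partner, and S5 with C3. In the calculation, the point at 3% of the stretch of the path in which the bonds change has an electronic energy at B3LYP-D3(BJ)/def2-SVP in the gas phase of 8.1 kcal/mol above the complex of the two partners, with 1.90 Å for C2-H1 (bond order 0.07), 2.82 Å for C3-S5 (0.06), 0.99 Å for O1-H1 (0.78).

Where does the transition state lie on this path? The transition state comes at 44% of the stretch of the path in which the bonds change. How high is it? The calculation gives a barrier of 19.6 kcal/mol above the complex of the two partners, in electronic energy at B3LYP-D3(BJ)/def2-SVP in the gas phase. Beside that stands a barrier of 23.4 kcal/mol above the complex of the two partners, in electronic energy at ωB97M-V/def2-TZVP//B3LYP-D3(BJ)/def2-SVP in the gas phase. How far have the bond changes come there? Judged by how far the bond changes have come at the transition state, 41% on average (under 40% early, over 60% late), the transition state is central; the per cent of the stretch says where it lies on the way, which is another measure.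

Now the hydrogen: H1 is the atom shared by O1-H1 and C2-H1. Do these two bonds change together or one after the other? Along the path O1-H1 and C2-H1 change together. Are they equally far along at the transition state? At the transition state, O1-H1 and C2-H1 are about equally far along.

C3-S5 joins the sulfur to the carbon skeleton. Where does it reach the middle of its change? C3-S5 reaches half of its change at 47% of the stretch of the path in which the bonds change. The path has a single stage.

We look once more at H1, between O1 and C2, and at S5 with C3. On the computed path, the point at 50% of the stretch of the path in which the bonds change has an electronic energy at B3LYP-D3(BJ)/def2-SVP in the gas phase of 16.7 kcal/mol above the complex of the two partners, with 1.19 Å for C2-H1 (bond order 0.63), 2.37 Å for C3-S5 (0.50), 1.42 Å for O1-H1 (0.26).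

The path goes on beyond the point at 50% of that stretch: the energy there is still 31.3 kcal/mol above the minimum at the product end of the path. The calculation finds a reaction energy between the minima at the two ends of the path, in electronic energy at B3LYP-D3(BJ)/def2-SVP in the gas phase that comes to -14.6 kcal/mol.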